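How far along its path does the saddle point of this nitrone and alkyne step lie, and where does that place it among the other steps of its class?

Let us begin at the reactant end of the path, before any bond has started to change, where the two molecules are not yet joined by any bond, and write down where they are headed: `CC[N+:5](=[CH2:1])[O-:9].C[C:7]#[C:2]C(F)F>>CC[N:5]1[CH2:1][C:7](C)=[C:2](C(F)F)[O:9]1`.

The step drawn here, read from left to right, is a 1,3-dipolar cycloaddition of a nitrone to an alkyne.

Go through the structures atom by atom. The nitrone is `[CH2:1]=[N+:5]([O-:9])CC`. Its reacting part is a chain of three atoms, C1, N5 and O9. C1 is a methylene end with two hydrogens, and it is joined to N5 by a double bond. N5 carries the formal positive charge and also bears an ethyl group. O9 carries the formal negative charge and is joined to N5 by a single bond. The alkyne is `C[C:7]#[C:2]C(F)F`. Its reacting part is the triple bond C7-C2. C7 bears a methyl group and C2 bears a difluoromethyl group, which puts one carbon substituent on each end of the triple bond and leaves neither end with a hydrogen.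

Now pair the ends. The methylene end C1 meets C7, the carbon with the methyl group, and the new bond C1-C7 forms. O9 meets C2, the carbon with the difluoromethyl group, and the new bond O9-C2 forms. Those are the two bonds that form, in the same step. C1-N5 drops to a single bond, and C7-C2 drops to a double bond. N5-O9 is drawn as a single bond on both sides of the arrow. At the saddle point the reacting atoms form a ring of five atoms: C1, C7, C2, O9 and N5.

The product is `CC[N:5]1[CH2:1][C:7](C)=[C:2](C(F)F)[O:9]1`. It has a ring of five atoms as drawn, running from N5 through C1, C7, C2 and O9 back to N5. The formal charges are gone. N5 keeps its ethyl group, C1 is still a methylene, C7 keeps its methyl group and C2 keeps its difluoromethyl group, with the double bond between C7 and C2 inside the ring.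

A bond's progress is the share made of its change in Wiberg bond order from end to end of the path; the energies, electronic, in the gas phase, at B3LYP-D3(BJ)/def2-SVP, count from the complex of the two partners. 14.8 kcal/mol is the barrier, -41.2 kcal/mol the reaction energy. At the saddle point C1-C7 measures 2.17 Å (bond order 0.36) and O9-C2 measures 2.10 Å (bond order 0.31). There the two forming bonds have come 32% of their way on the mean; in its class, 231 steps computed alike, the median is 31% and eight of ten lie between 28% and 33%: this step lies at the upper edge of that span, within a point of its end. Of these steps the half with a reaction energy of -43.2 kcal/mol or under has its saddle points at a median of 29%, the other half at 32%: in this class the bonds have come less far at the saddle points of the more downhill steps; this step is of the less downhill half. Three classes, computed alike and ordered by their median reaction energies, each with that median and, behind it, the median of how far the bonds have come at its saddle points: this step's class, 231 steps: -43.2 kcal/mol, 31%; a hetero-Diels-Alder reaction of a heterodiene with an alkene, 153 steps: -28.7 kcal/mol, 36%; a selenoxide syn elimination, 75 steps: -6.6 kcal/mol, 46%. On a next step of this step's class allow for 3 points to either side of the class's median: eight of ten or more of its steps lie within that; less far the more downhill that next step is.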